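The groups on the reacting atoms can be read straight off the drawing: `CC(=O)O[C:4](CCC/[CH:9]=[CH:3]/[CH:7]=[CH2:6])=[CH2:1]>>CC(=O)O[C@@:4]12CCC[C@@H:9]1[CH:3]=[CH:7][CH2:6][CH2:1]2`. The step drawn here, read from left to right, is an intramolecular Diels-Alder reaction.

The left side is one open-chain molecule, an enol acetate. C4 carries the acetate oxygen and is double-bonded to C1, a methylene end with no other group on it. A chain of three methylene groups joins C4 to C9. C9 holds one hydrogen and opens the diene, which runs through C3 and C7 to C6, a second methylene end.

The right side is also one molecule, a bicyclic acetate in which a five-membered ring is fused to a six-membered ring. Two bonds form, C6-C1 and C9-C4. The new bond C6-C1 links the two methylene ends. The new bond C9-C4 links the two carbons at the ends of the three-carbon chain and closes the five-membered ring. The six-membered ring is made up of C1, C4, C9, C3, C7 and C6. C1-C4 drops to a single bond, as do C3-C9 and C6-C7. C7-C3 rises to a double bond. C4 and C9 are the two carbons shared by the rings, and both are stereocentres in the product: C4 bears the acetate oxygen and C9 bears one hydrogen.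

A single level serves throughout, B3LYP-D3(BJ)/def2-SVP in the gas phase, for geometries and harmonic frequencies too; a reaction energy here is the product side's energy less the reactant side's, taken between the reactant and the product, each at its lowest located minimum; throughout this class one molecule becomes another. This step has an electronic reaction energy of -36.2 kcal/mol; with zero-point energy it stands at -32.2 kcal/mol: a correction of +4.0 kcal/mol. Zero-point energy is what vibrations hold even at absolute zero; no molecule is gained or lost here, so the correction reflects stiffer or softer vibrations, not more or fewer of them. Across all classes, over 14,077 computed steps in which one molecule becomes another (none larger than 26 non-hydrogen atoms), the correction has a median of 0.0 kcal/mol, and four in five lie between -0.9 kcal/mol and +1.8 kcal/mol; for a step whose class is not counted, that gives: the electronic reaction energy as it stands, margin 1.8 kcal/mol. In this one class 360 steps are counted: median correction +4.1 kcal/mol, four fifths of them between +3.6 kcal/mol and +4.6 kcal/mol; this step lies inside that range. The class's rule gives a further step's reaction energy with zero-point energy as its electronic reaction energy plus 4.1 kcal/mol, give or take 0.5 kcal/mol, that range's farthest reach from its median; both margins are on the correction between the two kinds of energy, neither on the level's own error. On this step the coarser rule adds nothing: -36.2 kcal/mol against -32.2 kcal/mol computed, 4.0 kcal/mol apart, outside the coarser rule's margin of 1.8 kcal/mol. Worked with the class's median, -36.2 kcal/mol plus 4.1 kcal/mol comes to -32.1 kcal/mol, 0.1 kcal/mol from the computed -32.2 kcal/mol, inside the class's margin of 0.5 kcal/mol; on this step the class's rule is the closer of the two.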